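Let us put the step on the board: `C=[C:1](C)[C:8](=O)O.N/[CH:9]=[CH:6]\N>>C=[C:1](C)[CH:6](N)[CH:9](N)[C:8](=O)O`. We begin with what sits on the reacting atoms. In `C=[C:1](C)[C:8](=O)O`, C1 carries a methyl group and a methylene end, and it is bonded to C8, the carbon of the carboxylic acid group. In `N/[CH:9]=[CH:6]\N`, C6 and C9 are joined by a double bond, and each of them bears one amino group.

Reading across to `C=[C:1](C)[CH:6](N)[CH:9](N)[C:8](=O)O`, we see that C8-C9 forms, C1-C6 forms, C8-C1 breaks and C6-C9 drops to a single bond. The carboxylic acid group ends up on C9, and C1 ends up on C6. At the saddle point the reacting atoms C1, C8, C9 and C6 form a ring of four atoms.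

The saddle point and the minima on both sides come from optimisation at B3LYP-D3(BJ)/def2-SVP, and each other level is a single point on those structures. How high is this step at the geometry's own level? What do B3LYP/def2-SVP and ωB97M-V/def2-TZVP give on the same structures? How far does each number lie from the first one?

The level is B3LYP-D3(BJ)/def2-SVP in the gas phase and the energies are given in electronic energy, unless something else is named; a barrier is counted from the separated molecules. For this saddle point the calculation gives a 52.7 kcal/mol barrier in electronic energy above the separated molecules at B3LYP-D3(BJ)/def2-SVP in the gas phase.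

Let us strike the dispersion term off the board and keep the basis set. That single point comes out at a 61.0 kcal/mol barrier in electronic energy above the separated molecules at B3LYP/def2-SVP//B3LYP-D3(BJ)/def2-SVP in the gas phase.

Next we change functional and basis set in one move. This single point comes out at a 56.1 kcal/mol barrier in electronic energy above the separated molecules at ωB97M-V/def2-TZVP//B3LYP-D3(BJ)/def2-SVP in the gas phase.

We can now write the differences beside these numbers, in the same order. At B3LYP-D3(BJ)/def2-SVP, in electronic energy, the D3(BJ) dispersion term lowers the barrier, counted from the separated molecules, by 8.3 kcal/mol. Turning to the other single point, going from B3LYP-D3(BJ)/def2-SVP to ωB97M-V/def2-TZVP//B3LYP-D3(BJ)/def2-SVP, in electronic energy in the gas phase, raises the barrier, counted from the separated molecules, by 3.4 kcal/mol.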